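Look at the groups on the reacting atoms in `C1CCC([C:8](=[O:9])[SiH3:1])C1>>C1CCC([C:8][O:9][SiH3:1])C1`: a silyl group and a cyclopentyl ring both stand on the carbonyl carbon C8. The step drawn here, read from left to right, is a 1,2-shift of silicon from carbon to oxygen in an acylsilane. What does the reactant, `[O:9]=[C:8]([SiH3:1])C1CCCC1`, hold at its reacting centre? C8 has three neighbours: O9 through a double bond, Si1 through a single bond, and one carbon of the ring through a single bond. C8 carries no hydrogen. O9 has C8 as its sole neighbour. And Si1? It bears three hydrogens, and C8 is the one carbon joined to it. The ring is a saturated ring of five carbons, and the carbonyl carbon is the one substituent on it.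

Which bonds change? Take them one at a time, by their labels. Si1-C8 breaks. Si1-O9 forms, a new bond between two atoms that share none in the reactant. C8-O9 drops to a single bond. What about the cyclopentyl ring? None of its bonds changes, and the bond that joins it to C8 stands as drawn on both sides. The three hydrogens stay on silicon as well.

What is new in the product, `[SiH3:1][O:9][C:8]C1CCCC1`? O9 now bridges C8 and Si1, and C8 bears two groups, the ring and O9, with no hydrogen drawn on it. A neutral carbon with two bonds like this one is a carbene centre. Neither species as drawn carries a formal charge.

The geometries come from B3LYP-D3(BJ)/def2-SVP; the barriers, electronic energies in the gas phase, count from the reactant at its lowest located minimum. 30.0 kcal/mol at M06-2X/def2-TZVP, 29.9 kcal/mol at ωB97M-V/def2-TZVP: this step's barrier moves by -0.1 kcal/mol between the two. Over 81 steps of the class, computed alike, that change has a median of -0.2 kcal/mol; its middle eight tenths run from -0.4 kcal/mol to +0.1 kcal/mol: this step lies inside that span. Between M06-2X/def2-TZVP and ωB97M-V/def2-TZVP the class's median move is small, -0.2 kcal/mol: on a next step of this class computed alike it is the allowance that counts: 0.3 kcal/mol around the barrier at M06-2X/def2-TZVP with the median added, as in eight of ten or more of these steps. For this step too the sum came within the allowance: 29.8 kcal/mol, 0.1 kcal/mol from its barrier at ωB97M-V/def2-TZVP; with nothing added the two barriers lie 0.1 kcal/mol apart; this step is one of the 81 steps counted.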